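`C[c:9]1o[n:8](C)[c:1](=O)[n:3]1`

Start with what sits on the ring. The reactant is a five-membered ring with a methyl group on C9 and a second methyl group on N8. C9 stands between the ring oxygen and N3, N8 stands between the ring oxygen and C1, and C1 carries the carbonyl oxygen and is joined to N3. So the two atoms that end up joined, C9 and N8, both touch the ring oxygen already, and both carry a methyl group.

The step as drawn is `C[c:9]1o[n:8](C)[c:1](=O)[n:3]1>>C[C:9]1([N:3]=[C:1]=O)O[N:8]1C`.

Read from left to right, N8-C1 breaks and N8-C9 forms, so N8 moves from the carbonyl carbon over to the methyl-bearing carbon and keeps its bond to the ring oxygen. C9-N3 drops to a single bond and C1-N3 rises to a double bond. On the right-hand side C9, the ring oxygen and N8 make a three-membered ring, and C9 also carries N3 as part of an isocyanate group.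

From these drawings one would expect a hard step. The forecaster reasoned that the reactant should give up its cyclic delocalisation and its relaxed ring. It argued that the right-hand side would have a tight small ring with a weak nitrogen-oxygen bond. The step should then be strongly uphill, and the transition state should be late and look like the product. The forecaster expected the driving force to come from the isocyanate unit forming as N8-C1 lets go. The forecaster reasoned that this release could start with little help from the new N8-C9 bond, because the lone pair left on N8 should be stabilised by its oxygen and methyl neighbours. C9 would meanwhile become electrophilic and wait for N8 to swing over. The forecaster concluded that N8-C1 should change before N8-C9. It pictured a single transition state on a path of two stages: the ring should first open, and the small ring should then snap shut. The forecaster guessed a figure for the barrier from the lost delocalisation, the new small ring and the product-like transition state.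

Now to the calculation. The level is B3LYP-D3(BJ)/def2-SVP in the gas phase and the energies are given in electronic energy, unless something else is named; a barrier is counted from the minimum at the reactant end of the path. The bond orders are of Wiberg's kind, in the IAO basis. The two bonds to watch are N8-C9 and N8-C1, the links of N8 to its two carbon partners.

The thing to look at is how N8 stands between those partners: 25% into the stretch of the path in which the bonds change, the electronic energy at B3LYP-D3(BJ)/def2-SVP in the gas phase stands at 70.7 kcal/mol above the minimum at the reactant end of the path; N8-C9 is 1.75 Å long (bond order 0.38), N8-C1 is 1.62 Å long (0.72).

Where does the top of the climb lie? The transition state comes at 32% of the stretch of the path in which the bonds change. The blind forecast that the transition state would be late does not hold: judged by how far the bond changes have come, the transition state is central.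

How high is that top? The climb comes out as a barrier of 71.7 kcal/mol in electronic energy above the minimum at the reactant end of the path at B3LYP-D3(BJ)/def2-SVP in the gas phase. Beside it stands a barrier of 69.5 kcal/mol in electronic energy above the minimum at the reactant end of the path at ωB97M-V/def2-TZVP//B3LYP-D3(BJ)/def2-SVP in the gas phase. For the height itself, the blind forecast of 44.0 kcal/mol for the barrier in electronic energy above the minimum at the reactant end of the path at B3LYP-D3(BJ)/def2-SVP in the gas phase lies 27.7 kcal/mol under the calculated value.

Do the bonds at N8 change together or one after the other? N8-C9 reaches half of its change at 31% of the stretch of the path in which the bonds change, and N8-C1 reaches half of its change at 44% of that stretch. On the sequence, the blind forecast that N8-C1 would change before N8-C9 along the path has the numbers leaning against it: they put N8-C9 ahead, though not by enough on every measure for a firm call. Turning to the shape of the whole path, the forecast that the path would run in two stages does not hold: along the path the bonds change in one stage.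

Past the top the same atoms are the ones to watch: 48% into the stretch of the path in which the bonds change, the electronic energy at B3LYP-D3(BJ)/def2-SVP in the gas phase stands at 68.6 kcal/mol above the minimum at the reactant end of the path; N8-C9 is 1.54 Å long (bond order 0.77), N8-C1 is 1.77 Å long (0.49). At 48% of that stretch the path is not yet at its end: the energy there lies 36.7 kcal/mol above the minimum at the product end of the path. The step as a whole shows a 31.9 kcal/mol reaction energy in electronic energy between the minima at the two ends of the path at B3LYP-D3(BJ)/def2-SVP in the gas phase.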